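Notes to self on what the barrier of this cycloaddition means. Start with the drawings: `CS[c:3]1o[cH:7][cH:5][cH:4]1.CO/[CH:9]=[CH:8]/C#N>>CO[C@@H:9]1[C@H:7]2O[C@:3](SC)([CH:4]=[CH:5]2)[C@H:8]1C#N`. The diene partner is `CS[c:3]1[cH:4][cH:5][cH:7]o1`, a five-membered ring with one oxygen. C3 carries the methylthio group and is bonded to the ring oxygen. C7 is the other carbon next to that oxygen and carries only a hydrogen. The alkene partner is `CO/[CH:9]=[CH:8]/C#N`. C8 bears the cyano group, and C9 bears the methoxy group. C3-C8 forms and C7-C9 forms. The reacting atoms make a ring of six at the saddle point, exo, and the old ring oxygen ends up bridging C3 and C7 in `CO[C@@H]1[C@@H]2C=C[C@@](SC)(O2)[C@H]1C#N`.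

What would one expect from the structures alone? The forecaster reasoned that the methylthio group should help the diene, and that the cyano group should help the alkene. It reasoned that the methoxy group would partly undo the cyano group's help, so the barrier should stay clear of very low values. The forecaster thought the five-membered ring a poor diene, since its cyclic stabilisation would be given up on the way. The forecaster argued that the two new single bonds should pay for that cost and for the bicycle only narrowly, so the product was expected to lie just below the reactants.

Convention before any energy: what follows is electronic energy at ωB97M-V/def2-TZVP on geometries from B3LYP-D3(BJ)/def2-SVP in the gas phase wherever nothing else is named, with each barrier counted from the separated molecules. For the climb to the saddle point the calculation gives a barrier of 25.9 kcal/mol in electronic energy above the separated molecules at ωB97M-V/def2-TZVP//B3LYP-D3(BJ)/def2-SVP in the gas phase. The blind forecast of 24.0 kcal/mol for the barrier in electronic energy above the separated molecules at ωB97M-V/def2-TZVP//B3LYP-D3(BJ)/def2-SVP in the gas phase lies 1.9 kcal/mol under the calculated value and counts as a hit. Across the whole step comes a reaction energy of -7.6 kcal/mol in electronic energy between the separate, relaxed molecules of the two sides at ωB97M-V/def2-TZVP//B3LYP-D3(BJ)/def2-SVP in the gas phase. On that energy, the blind forecast of -9.0 kcal/mol for the reaction energy in electronic energy between the separate, relaxed molecules of the two sides at ωB97M-V/def2-TZVP//B3LYP-D3(BJ)/def2-SVP in the gas phase lies 1.4 kcal/mol under the calculated value and counts as a hit.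

Now the starting point of the count. The two partners form a complex, and from that zero the same saddle point has a barrier of 31.6 kcal/mol in electronic energy above the complex of the two partners at ωB97M-V/def2-TZVP//B3LYP-D3(BJ)/def2-SVP in the gas phase. At the geometry's own level, counted from the complex of the two partners the barrier in electronic energy at B3LYP-D3(BJ)/def2-SVP in the gas phase is 8.3 kcal/mol higher than counted from the separated molecules. One caution: in a basis of this size each partner borrows the other's basis functions once the two are close, which lowers the complex and the transition state by a few kcal/mol against the separated molecules (basis-set superposition).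

Next the level, geometries kept as they are: on the geometries optimised at B3LYP-D3(BJ)/def2-SVP, the saddle point's and those of the minima on both sides, the barrier in electronic energy above the separated molecules in the gas phase comes to 20.7 kcal/mol at B3LYP-D3(BJ)/def2-SVP, 26.2 kcal/mol at M06-2X/def2-TZVP, 25.6 kcal/mol at ωB97X-D/6-311+G(d,p), 28.1 kcal/mol at ωB97X-D/def2-TZVP and 25.9 kcal/mol at ωB97M-V/def2-TZVP. Written as shifts, going from B3LYP-D3(BJ)/def2-SVP to M06-2X/def2-TZVP//B3LYP-D3(BJ)/def2-SVP, in electronic energy in the gas phase, raises the barrier, counted from the separated molecules, by 5.5 kcal/mol. Likewise, going from B3LYP-D3(BJ)/def2-SVP to ωB97X-D/6-311+G(d,p)//B3LYP-D3(BJ)/def2-SVP, in electronic energy in the gas phase, raises the barrier, counted from the separated molecules, by 4.9 kcal/mol. With the other basis, going from B3LYP-D3(BJ)/def2-SVP to ωB97X-D/def2-TZVP//B3LYP-D3(BJ)/def2-SVP, in electronic energy in the gas phase, raises the barrier, counted from the separated molecules, by 7.4 kcal/mol.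

Solvent models last. For the polar medium, going from the gas phase to the SMD (solvation model based on density) continuum model of acetonitrile at B3LYP-D3(BJ)/def2-SVP, in electronic energy, moves the barrier, counted from the separated molecules, by 0.5 kcal/mol, which counts as about the same. For toluene, going from the gas phase to the SMD (solvation model based on density) continuum model of toluene at B3LYP-D3(BJ)/def2-SVP, in electronic energy, moves the barrier, counted from the separated molecules, by 0.7 kcal/mol, which counts as about the same.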